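The structures as drawn show where the groups stand. In `[O:8]=[C:6]=CBr`, C6 is the middle carbon of the cumulated unit, double-bonded to O8 and to a carbon that carries bromine. In `O=[C:9]=[CH:4]C(F)(F)F`, C9 is the middle carbon, and its neighbour C4 carries one hydrogen and the trifluoromethyl group. The bromine thus stands one atom away from C6, while the trifluoromethyl group sits on C4 itself. C4-C6 forms and C9-O8 forms; C4-C9 drops to a single bond and C6-O8 drops to a single bond. The product `O=C1O/C(=C\Br)[C@@H]1C(F)(F)F` holds a four-membered ring.

The step drawn here, read from left to right, is a [2+2] cycloaddition of two ketenes to a 4-alkylidene beta-lactone (the diketene type).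

The forecaster reasoned that the trifluoromethyl group should drain electron density from C4 and dampen formation of C4-C6. The bromine should make C6 more electrophilic, and that should partly compensate. The forecaster thought that O8 should remain a reasonable nucleophile toward C9. It concluded that the barrier should lie somewhat above that of a plain ketene dimerization. For the reaction energy, the forecaster reasoned that the high-energy ketene linkages should make the step exothermic. It argued that the new ring and a loss of conjugation to the bromine-bearing alkene should limit the gain, but it was mistaken about that loss: the ketene's two π bonds are orthogonal, and the alkene stays conjugated with a lone pair on O8. The forecaster expected a downhill step of moderate size.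

Barriers are counted from the separated molecules; unless something else is named they are given in electronic energy, in the gas phase, at ωB97M-V/def2-TZVP//B3LYP-D3(BJ)/def2-SVP. The calculation finds a 22.1 kcal/mol barrier in electronic energy above the separated molecules at ωB97M-V/def2-TZVP//B3LYP-D3(BJ)/def2-SVP in the gas phase. The blind forecast of 28.0 kcal/mol for the barrier in electronic energy above the separated molecules at ωB97M-V/def2-TZVP//B3LYP-D3(BJ)/def2-SVP in the gas phase was 5.9 kcal/mol too high. Next comes the overall balance of the step, a reaction energy in electronic energy between the separate, relaxed molecules of the two sides at ωB97M-V/def2-TZVP//B3LYP-D3(BJ)/def2-SVP in the gas phase that comes to -30.1 kcal/mol. The blind forecast of -18.0 kcal/mol for the reaction energy in electronic energy between the separate, relaxed molecules of the two sides at ωB97M-V/def2-TZVP//B3LYP-D3(BJ)/def2-SVP in the gas phase was 12.1 kcal/mol too high.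

That electronic barrier is the starting point for the other kinds of energy. The zero-point correction leads to a 23.3 kcal/mol barrier in electronic energy with zero-point energy above the separated molecules at ωB97M-V/def2-TZVP//B3LYP-D3(BJ)/def2-SVP in the gas phase. The enthalpy entry is a 22.8 kcal/mol barrier in enthalpy above the separated molecules at ωB97M-V/def2-TZVP//B3LYP-D3(BJ)/def2-SVP in the gas phase.

The free energy of activation is the difference in Gibbs energy between the saddle point and the separated molecules, the quantity that enters the rate. The harmonic treatment places it as a 36.0 kcal/mol barrier in free energy (harmonic, 1 atm) above the separated molecules at ωB97M-V/def2-TZVP//B3LYP-D3(BJ)/def2-SVP in the gas phase. On the geometry's own footing, going from electronic energy to free energy (harmonic, 1 atm) at B3LYP-D3(BJ)/def2-SVP in the gas phase raises the barrier, counted from the separated molecules, by 13.8 kcal/mol. The treatment of low modes comes next, with a 36.6 kcal/mol barrier in free energy (low modes after Grimme, 1 atm) above the separated molecules at ωB97M-V/def2-TZVP//B3LYP-D3(BJ)/def2-SVP in the gas phase. The standard state is the remaining choice, and the harmonic case there stands at a 34.1 kcal/mol barrier in free energy (harmonic, 1 M) above the separated molecules at ωB97M-V/def2-TZVP//B3LYP-D3(BJ)/def2-SVP in the gas phase. Its counterpart with the low modes treated is a 34.7 kcal/mol barrier in free energy (low modes after Grimme, 1 M) above the separated molecules at ωB97M-V/def2-TZVP//B3LYP-D3(BJ)/def2-SVP in the gas phase.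

The electronic method can also be exchanged on fixed structures. With the saddle point and the minima on both sides kept as optimised at B3LYP-D3(BJ)/def2-SVP, the barrier in electronic energy above the separated molecules in the gas phase comes to 20.1 kcal/mol at B3LYP-D3(BJ)/def2-SVP, 22.5 kcal/mol at B3LYP-D3(BJ)/def2-TZVP, 23.0 kcal/mol at M06-2X/def2-TZVP and 22.1 kcal/mol at ωB97M-V/def2-TZVP. Within one functional, in electronic energy in the gas phase, the change from B3LYP-D3(BJ)/def2-SVP to B3LYP-D3(BJ)/def2-TZVP//B3LYP-D3(BJ)/def2-SVP raises the barrier, counted from the separated molecules, by 2.4 kcal/mol. With the functional exchanged as well, in electronic energy in the gas phase, the change from B3LYP-D3(BJ)/def2-SVP to M06-2X/def2-TZVP//B3LYP-D3(BJ)/def2-SVP raises the barrier, counted from the separated molecules, by 2.9 kcal/mol.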